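Let us write the reaction on the board: `O[C@H]1[C@@H](O[C@H](COC(=O)[CH2:7])[C@H]1O)n1ccc(=O)[nH]c1=O.[CH2:9]=[CH:6]C(OC)=O>>O=C([CH:6][CH2:9][CH2:7]C(=O)OC[C@H]1O[C@H]([C@H](O)[C@@H]1O)n1ccc([nH]c1=O)=O)OC`. In the substrate, C7 carries two hydrogens and an open valence, and it is bonded to the carbonyl carbon of an ester group. The single-bonded oxygen of that ester leads to a methylene group on a five-membered ring. That ring holds one oxygen, two hydroxyl groups and a nitrogen heterocycle. In the methyl acrylate, C6 bears the methyl ester group, and C9 is the unsubstituted methylene end of the double bond.

What happens here is an attack of a carbon radical on an alkene bearing an acceptor group.

Reading across the arrow, C7-C9 forms. C9-C6 drops to a single bond. In the product, the open valence sits on C6, right beside the methyl ester group.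

We have two questions for the saddle point. How long is the new bond there, and how does C9-C6 compare with its lengths on the two sides? The transition state shows a C7-C9 length of 2.25 Å at the transition state, alongside C9-C6 at 1.35 Å at the saddle point. On the reactant side we have a C9-C6 length of 1.32 Å at the reactant end. On the product side we find C9-C6 of length 1.48 Å at the path's end, and the new bond appears as C7-C9 at 1.55 Å at the product end.

Now the energies: how large is the barrier, and where does the step finish? For these numbers, the zero is the two partners' complex, with gas-phase electronic energy. A neural network potential named OrbMol v2 yielded coordinates and energies. The calculation finds a barrier that comes to 6.6 kcal/mol. For the step as a whole, we have a reaction energy of -23.4 kcal/mol from one end of the path to the other. The start is one located arrangement of the partners, in one conformer, which need not be the lowest. The potential aims to copy ωB97M-V with def2-TZVPD.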